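Groups at the reacting atoms, read off the drawing: `N#CC[N:9]=[N+:7]=[N-:5].CC[C:4]#[CH:8]>>CC[c:4]1[n:9](CC#N)[n:7][n:5][cH:8]1`. The azide's substituted nitrogen, N9, carries a methylene, and that methylene carries a cyano group. On the alkyne, C4 carries an ethyl group and C8 carries one hydrogen. As drawn, from left to right, this step is a 1,3-dipolar cycloaddition of an azide to an alkyne.

Azide side, atom by atom: N9, N7 and N5 make an unbranched chain of three nitrogens, with N9-N7 and N7-N5 both drawn as double bonds. N7, in the middle, has a formal plus charge. N5, at the end of the chain, has a formal minus charge and no substituent. Alkyne side: C4 and C8 share the triple bond, and this is a terminal alkyne, with C8 as its end carbon. The cyano group's own triple bond is drawn the same on both sides of the arrow, so that group is a bystander as far as the drawing goes.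

Two bonds form, and the labels fix the pairing. N9-C4 joins the substituted nitrogen to the ethyl-bearing carbon, and N5-C8 joins the bare end nitrogen to the hydrogen-bearing carbon. No bond breaks. At the saddle point the reacting atoms form a ring of five atoms.

New in the product is a five-membered triazole ring with no formal charges left, in which N9-N7, N7-N5 and C4-C8 are now ring bonds. N9 bears the cyanomethyl group, C4 the ethyl group and C8 its hydrogen, while N7 and N5 bear no substituent.

Counted from the separated molecules: electronic energies, gas phase, geometries from B3LYP-D3(BJ)/def2-SVP throughout. +3.6 kcal/mol: by so much this step's barrier moves from B3LYP-D3(BJ)/def2-SVP, 12.8 kcal/mol, to B3LYP-D3(BJ)/def2-TZVP, 16.4 kcal/mol. Of its class 131 steps are computed alike: for them that move has a median of +3.6 kcal/mol, and eight of ten lie between +3.0 kcal/mol and +4.9 kcal/mol: this step lies inside that span. The barrier at B3LYP-D3(BJ)/def2-SVP with the class's median added came within 1.3 kcal/mol of the barrier at B3LYP-D3(BJ)/def2-TZVP in eight of ten or more of these steps: allow for as much on a next step of the class. For this step the sum is 16.4 kcal/mol and the barrier at B3LYP-D3(BJ)/def2-TZVP 16.4 kcal/mol: 0.0 kcal/mol apart, within the allowance; with nothing added the two barriers lie 3.6 kcal/mol apart; this step is itself among the 131 steps counted.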